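A: If boron moves from one end of this three-carbon chain to the other, how high is the barrier, and does that number depend on the level of theory?

B: Let us begin with the drawing: `O=[N+]([O-])c1ccc(/[CH:3]=[CH:4]/[CH2:5][B:9]2OCCO2)cc1>>O=[N+]([O-])c1ccc([C@@H:3]([CH:4]=[CH2:5])[B:9]2OCCO2)cc1`. On the left, B9 sits on the methylene carbon C5, and boron belongs to a five-membered ring with two oxygens and two carbons. C5 is joined to C4, and C4 is joined by a double bond to C3. C3 carries a hydrogen and a benzene ring with a nitro group opposite the chain. On the right, B9 sits on C3, which now holds boron, the benzene ring, a hydrogen and C4, and C5 has become a methylene end. The boron ring and the nitro group look the same on both sides. So B9-C3 forms and B9-C5 breaks, while C4-C3 drops to a single bond and C5-C4 rises to a double bond. As drawn, from left to right, this step is a 1,3-borotropic shift of an allylboron compound.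

What does it cost to carry B9 across from C5 to C3, and how far does that number depend on the level? The saddle point and the minima on both sides were optimised at B3LYP-D3(BJ)/def2-SVP in the gas phase, and every other level here is a single point on those geometries. Energies are given in electronic energy at B3LYP-D3(BJ)/def2-SVP in the gas phase, unless something else is named, and a barrier is counted from the reactant at its lowest located minimum. For this step, the calculation gives a barrier of 41.6 kcal/mol in electronic energy above the reactant at its lowest located minimum at B3LYP-D3(BJ)/def2-SVP in the gas phase. The first single point yields a barrier of 44.1 kcal/mol in electronic energy above the reactant at its lowest located minimum at B3LYP/def2-SVP//B3LYP-D3(BJ)/def2-SVP in the gas phase. The second single point returns a barrier of 41.4 kcal/mol in electronic energy above the reactant at its lowest located minimum at ωB97X-D/def2-TZVP//B3LYP-D3(BJ)/def2-SVP in the gas phase.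

Now the two ends of the step, each molecule relaxed by itself. Here we have a reaction energy in electronic energy between the separate, relaxed molecules of the two sides at B3LYP-D3(BJ)/def2-SVP in the gas phase that comes to 6.4 kcal/mol. The first single point yields a reaction energy in electronic energy between the separate, relaxed molecules of the two sides at B3LYP/def2-SVP//B3LYP-D3(BJ)/def2-SVP in the gas phase that comes to 8.5 kcal/mol. The second one returns a reaction energy in electronic energy between the separate, relaxed molecules of the two sides at ωB97X-D/def2-TZVP//B3LYP-D3(BJ)/def2-SVP in the gas phase that comes to 5.3 kcal/mol.

And how large is the step from the geometry's own level to each single point, for the barrier? Going from B3LYP-D3(BJ)/def2-SVP to B3LYP/def2-SVP//B3LYP-D3(BJ)/def2-SVP, in electronic energy in the gas phase, raises the barrier, counted from the reactant at its lowest located minimum, by 2.5 kcal/mol. Then, going from B3LYP-D3(BJ)/def2-SVP to ωB97X-D/def2-TZVP//B3LYP-D3(BJ)/def2-SVP, in electronic energy in the gas phase, moves the barrier, counted from the reactant at its lowest located minimum, by 0.2 kcal/mol, which counts as about the same.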